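`FC(F)(F)[C:8]([CH:2]=[CH2:7])=[CH2:6].C[N:4]=[O:3]`

Which bonds have to be made here, and which broken: C7-N4, C6-O3, anything else? You read that off the reaction as drawn: `FC(F)(F)[C:8]([CH:2]=[CH2:7])=[CH2:6].C[N:4]=[O:3]>>C[N:4]1[CH2:7][CH:2]=[C:8](C(F)(F)F)[CH2:6][O:3]1`. As drawn, from left to right, this step is a hetero-Diels-Alder reaction of a diene with a heterodienophile.

What do you have on the left? There is the diene `[CH2:7]=[CH:2][C:8](=[CH2:6])C(F)(F)F`, a chain of four carbons in the sequence C6, C8, C2, C7, with a double bond C8-C6 at one end and a double bond C7-C2 at the other. Beside it stands the heterodienophile `C[N:4]=[O:3]`, nitrosomethane, with a double bond N4-O3 and a methyl group on N4. And on the right? You find one molecule, `C[N:4]1[CH2:7][CH:2]=[C:8](C(F)(F)F)[CH2:6][O:3]1`, a ring of six atoms in which N4 and O3 are bonded to each other.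

Which bonds are new? C7-N4 is a new bond, and C6-O3 is a new bond. Which are gone? None is lost outright. C7-C2 drops to a single bond, C8-C6 drops to a single bond, N4-O3 drops to a single bond, and C2-C8 rises to a double bond.

What sits at the reacting atoms? C6 and C7 are the two methylene ends of the diene. C6 is bonded to C8, which bears the trifluoromethyl group, and C7 is bonded to C2, which bears one hydrogen.

One set of geometries, optimised at B3LYP-D3(BJ)/def2-SVP, serves both levels; electronic energies in the gas phase are used throughout; a reaction energy is the difference between the separate, relaxed molecules of the two sides. This step's reaction energy reads -39.2 kcal/mol at B3LYP-D3(BJ)/def2-SVP and -32.1 kcal/mol at B3LYP-D3(BJ)/def2-TZVP: a shift of +7.1 kcal/mol. Within the class, over 648 counted steps, shifts run from +4.2 kcal/mol to +7.8 kcal/mol in eight cases of ten, with a median of +6.6 kcal/mol; among those counted, this step lies inside that span. For a further step in this class, its reaction energy at B3LYP-D3(BJ)/def2-SVP plus 6.6 kcal/mol stands for the one at B3LYP-D3(BJ)/def2-TZVP, allowing 2.4 kcal/mol, as far as that span reaches from the median; such a margin covers the move from one level to the other and says nothing of the error left at the second. Applied to this step, the rule turns -39.2 kcal/mol into -32.6 kcal/mol (plus 6.6 kcal/mol); at B3LYP-D3(BJ)/def2-TZVP the calculation gives -32.1 kcal/mol, 0.5 kcal/mol away, inside the margin.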